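`CCOC(=O)[c:3]1c(C(=O)NC2(c3noc(C(F)(F)F)n3)CC2)[n:7][n:11](-[c:1]2[cH:2]cc(Cl)c[c:8]2[Cl:6])[c:10]1-[c:5]1ccc(Cl)c[cH:4]1`

Start with the neighbours of the N11-C1 bond: the pyrazole carries a chlorophenyl ring on C10, with an ethyl ester beyond it on C3, and the ring on the far end of the bond is a dichlorophenyl. The amide on the other pyrazole carbon leads out to a cyclopropane bearing an oxadiazole, well away from the moving part. `CCOC(=O)[c:3]1c(C(=O)NC2(c3noc(C(F)(F)F)n3)CC2)[n:7][n:11](-[c:1]2[cH:2]cc(Cl)c[c:8]2[Cl:6])[c:10]1-[c:5]1ccc(Cl)c[cH:4]1` The moving part is that N11-C1 bond. No bond forms or breaks: this is the passage of two joined aromatic rings through one plane. Of the four atoms beside the axis, N7 is bare, C10 bears an aryl ring, C2 bears a hydrogen and C8 bears a chlorine. Structures and energies come from the neural network potential OrbMol v2.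

The forecaster took the easier flat route to be the one in which the bulky chlorine on C8 slides past N7, which carries only a lone pair, while the small hydrogen H2 on C2 slides past C10 and its chlorophenyl ring. The cost was placed in a pair of contacts: the chlorine against the nitrogen lone pair, softened by the wide outer angles of the pyrazole, and H2 pushed onto the face and ipso carbon C5 of the chlorophenyl ring, which was pictured standing almost upright against the central ring with the ester on C3 blocking it. The ester was also thought to buttress that ring and limit how far it could bend away, adding some strain. Conjugation across the moving bond was judged to give little back in the flat form, the nitrogen lone pair already belonging to the aromatic sextet. With some in-plane splaying of the bonds to relieve the clash, the forecaster settled on a moderate barrier, well below that of a locked axis. For the start, the forecaster pictured the rings as strongly twisted but short of perpendicular, the chlorine and the neighbouring aryl group favouring a wide angle while weak conjugation pulled slightly back.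

Numbers mean gas-phase electronic energy, counted from the starting form. The turn meets a 12.5 kcal/mol barrier. The path was followed from a single initial conformer. For the barrier the guess came to 8.0 kcal/mol, 4.5 kcal/mol too low. The potential stands in for ωB97M-V in def2-TZVPD. The second minimum sits 1.4 kcal/mol above the first, leaving a return barrier of 11.1 kcal/mol.

Now for the shape along the path, which is what you will want in front of you when you model this compound. At the top of the barrier C10 faces C2 and N7 faces C8. In the starting form the twist of one ring against the other is about 70°, at the top of the barrier 3°, in the final form about 75°. The guess for the twist at the start, 65°, lay about 5° too narrow. At the top of the barrier, where C10 meets C2, C5···H2 is down to 2.20 Å, and where N7 passes C8, N7···Cl6 closes to 2.82 Å at the top of the barrier. At the top of the barrier the torsion angle C10-N11-C1-C8 comes to 176°. N11-C1 runs from 1.42 Å in the starting form to 1.43 Å at the top of the barrier and to 1.42 Å in the final form. The angle N11-C1-C2 passes from 120° through 119° at the top of the barrier to 119°. The group joined through C10-C5 turns as well. Keep the ester on C3 in your model too, beside that ring. Only this passage was computed, not the one that brings C10 past C8.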